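`Fc1ccc([CH2:11]/[CH:9]=[CH:7]\[CH:5]=[CH:6]/[CH:2]=[CH2:8])cc1>>Fc1ccc(/[CH:11]=[CH:9]/[CH:7]=[CH:5]\[CH:6]=[CH:2]/[CH3:8])cc1`

`CC(C)(C)O[CH2:11]/[CH:9]=[CH:7]\[CH:5]=[CH:6]/[CH:2]=[CH2:8]>>CC(C)(C)O/[CH:11]=[CH:9]/[CH:7]=[CH:5]\[CH:6]=[CH:2]/[CH3:8]`

The two reactions shown share their class: either one, taken from left to right as drawn, is a [1,7]-sigmatropic hydrogen shift.

The single change between the two structures is the group on C11: the 4-fluorophenyl member has a 4-fluorophenyl ring there, the tert-butoxy member a tert-butoxy group, bound to C11 through its oxygen. Left-hand side of either reaction: an open chain of seven carbons, in the order C11, C9, C7, C5, C6, C2, C8, with C11 a saturated carbon carrying H11 and the group, and C8 a methylene end. Right-hand side: an isomer on that chain, with C8 a methyl end and C11 a carbon of a double bond. Bond changes, the same for both members: H11-C8 forms and H11-C11 breaks. C11-C9, C7-C5 and C6-C2 each rise to a double bond. C9-C7, C5-C6 and C2-C8 each drop to a single bond. On both sides the changed group stands directly on C11, an atom whose bonds change. C8, the carbon that bears H11 on the right-hand side, lies six bonds along the chain from C11.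

Only the medium changes; the reaction energies stay electronic and at B3LYP-D3(BJ)/def2-SVP; either member's reaction energy is a difference between the reactant and the product, each at its lowest located minimum: right-hand side less left-hand side; the four numbers rest on the structures optimised in the gas phase; lower means more negative or less positive, and a lower member is named only where the two differ by more than 1.0 kcal/mol.

In the gas phase, -7.8 kcal/mol is computed as the reaction energy of the 4-fluorophenyl member, -9.4 kcal/mol as that of the tert-butoxy member: a difference of 1.6 kcal/mol, and the tert-butoxy member lies lower.

The 4-fluorophenyl member has a reaction energy of -8.0 kcal/mol in a conductor-like polarizable continuum model of acetonitrile, the tert-butoxy member one of -10.1 kcal/mol: a difference of 2.1 kcal/mol, and the tert-butoxy member lies lower.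

The tert-butoxy member's reaction energy less the 4-fluorophenyl member's equals the energy of an exchange on paper, in which the tert-butoxy member's reaction runs forwards and the 4-fluorophenyl member's backwards.

Between the gas phase and the conductor-like model of acetonitrile the shifts in reaction energy are -0.2 kcal/mol for the 4-fluorophenyl member, -0.7 kcal/mol for the tert-butoxy member; the difference was -1.6 kcal/mol and becomes -2.1 kcal/mol: a change of 0.5 kcal/mol.

In this class, where 140 pairs of 63 reactions are counted, a pair's difference changes by a median of 0.2 kcal/mol, against 0.2 kcal/mol for a reaction energy alone, both as sizes; in eight pairs out of ten the change is 0.6 kcal/mol or less; of 90 pairs with a lower member in the gas phase, that member is still the lower in the conductor-like model of acetonitrile in 87, the other one in none, and the call is too close in 3; this pair was itself counted.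

If the pair is a new one of this class, the difference in the gas phase is kept as the estimate in the conductor-like model of acetonitrile, with 0.6 kcal/mol either way covering eight cases out of ten; in 87 of the 90 ranked pairs the lower member stays the same; here the difference is no steadier than a single reaction energy, whose median shift is 0.2 kcal/mol against 0.2 kcal/mol; the accuracy of the continuum model is not what these counts test.

Held against that rule, this pair's difference changes by 0.5 kcal/mol, within the rule's 0.6 kcal/mol; and the tert-butoxy member keeps the lower reaction energy from the gas phase to the conductor-like model of acetonitrile.

How often such an estimate holds was counted on some computed cases of the class; for further cases it may hold less often.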